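Let us start at the board with what the drawing gives us: `C[CH:1]=[N+:6]=[N-:2].c1ccc([N:7]=[C:4]=[S:5])cc1>>C[C@H:1]1[N:6]=[N:2]/[C:4](=[N:7]\c2ccccc2)[S:5]1`. On the left, C1 carries a methyl group and one hydrogen, and it is bonded to N6, the middle nitrogen of the diazo group, with N2 at the end of that chain. In the other partner, C4 sits between S5 and N7, and N7 carries the phenyl group. On the right, C1-S5 and N2-C4 are new bonds, S5-C4 drops to a single bond, and C1-N6 drops to a single bond. The product holds a five-membered ring, with the phenyl-bearing nitrogen outside it.

The step drawn here, read from left to right, is a 1,3-dipolar cycloaddition of a diazo compound to an isothiocyanate. This way round at the carbon-sulfur double bond is one of several ways in which these two partners could add: at either double bond of the isothiocyanate group, and either way round at each; calculation alone does not settle which way such partners take in an experiment.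

How high is the climb to the saddle point of this step? And what do we mean when we say "the barrier", given that one saddle point can carry several numbers?

To fix our terms, here the level is ωB97M-V/def2-TZVP//B3LYP-D3(BJ)/def2-SVP in the gas phase, energies are told in electronic energy and a barrier is measured from the separated molecules, save where something else is named. Our list opens with a 20.0 kcal/mol barrier in electronic energy above the separated molecules at ωB97M-V/def2-TZVP//B3LYP-D3(BJ)/def2-SVP in the gas phase. One rung along the ladder we write a 21.1 kcal/mol barrier in electronic energy with zero-point energy above the separated molecules at ωB97M-V/def2-TZVP//B3LYP-D3(BJ)/def2-SVP in the gas phase. Then comes a 20.3 kcal/mol barrier in enthalpy above the separated molecules at ωB97M-V/def2-TZVP//B3LYP-D3(BJ)/def2-SVP in the gas phase. Crossing to the next kind of energy, we have a 34.3 kcal/mol barrier in free energy (harmonic, 1 atm) above the separated molecules at ωB97M-V/def2-TZVP//B3LYP-D3(BJ)/def2-SVP in the gas phase. Changing the treatment of the low modes, we arrive at a 34.6 kcal/mol barrier in free energy (low modes after Grimme, 1 atm) above the separated molecules at ωB97M-V/def2-TZVP//B3LYP-D3(BJ)/def2-SVP in the gas phase.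

A standard state is the reference to which a free energy is tied: for a dissolved species, a fixed concentration, and for a gas, a fixed pressure. With that reference changed, the calculation arrives at a 32.4 kcal/mol barrier in free energy (harmonic, 1 M) above the separated molecules at ωB97M-V/def2-TZVP//B3LYP-D3(BJ)/def2-SVP in the gas phase. Its companion is a 32.7 kcal/mol barrier in free energy (low modes after Grimme, 1 M) above the separated molecules at ωB97M-V/def2-TZVP//B3LYP-D3(BJ)/def2-SVP in the gas phase.

Now we keep the structures and turn to the method. Level after level on the same structures (the saddle point and the minima on both sides, from B3LYP-D3(BJ)/def2-SVP), the barrier in electronic energy above the separated molecules in the gas phase reads 17.8 kcal/mol at B3LYP-D3(BJ)/def2-SVP, 19.2 kcal/mol at M06-2X/6-31G(d), 16.9 kcal/mol at PBE0-D3(BJ)/def2-SVP, 21.7 kcal/mol at ωB97X-D/def2-SVP and 20.0 kcal/mol at ωB97M-V/def2-TZVP. Taking each against the level of the geometry, from B3LYP-D3(BJ)/def2-SVP to M06-2X/6-31G(d)//B3LYP-D3(BJ)/def2-SVP the barrier, counted from the separated molecules, rises by 1.4 kcal/mol; both barriers are in electronic energy in the gas phase. Beside that, from B3LYP-D3(BJ)/def2-SVP to PBE0-D3(BJ)/def2-SVP//B3LYP-D3(BJ)/def2-SVP the barrier, counted from the separated molecules, moves by 0.9 kcal/mol: the two values count as about the same; both barriers are in electronic energy in the gas phase. And from B3LYP-D3(BJ)/def2-SVP to ωB97X-D/def2-SVP//B3LYP-D3(BJ)/def2-SVP the barrier, counted from the separated molecules, rises by 3.9 kcal/mol; both barriers are in electronic energy in the gas phase.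

Where does the step lead? The step has a -8.1 kcal/mol reaction energy in electronic energy between the minima at the two ends of the path at B3LYP-D3(BJ)/def2-SVP in the gas phase. It also has a -16.7 kcal/mol reaction energy in electronic energy between the minima at the two ends of the path at ωB97M-V/def2-TZVP//B3LYP-D3(BJ)/def2-SVP in the gas phase.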